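`C/[C:8]([CH3:4])=[CH:9]/[CH:7]=[N:5]/c1ccc([N+](=O)[O-])cc1>>C[C:8](=[CH2:4])/[CH:9]=[CH:7]\[NH:5]c1ccc([N+](=O)[O-])cc1`

`C/[C:8]([CH3:4])=[CH:9]/[CH:7]=[N:5]/C1CC1>>C[C:8](=[CH2:4])/[CH:9]=[CH:7]\[NH:5]C1CC1`

The two reactions drawn here belong to one class: read from left to right, each is a [1,5] sigmatropic shift of hydrogen from a methyl group, cis to the imine carbon and facing the lone pair of nitrogen, to the nitrogen of a 1-azadiene, giving a dienamine.

The 4-nitrophenyl member and the cyclopropyl member share one reacting skeleton, and I read it as I read any drawn substrate, atom by atom. C4 is the methyl carbon that gives up its hydrogen, H4, and it sits on C8. C8 also carries a second methyl group, which takes no part in the change of bonds. C8 is double-bonded to C9, C9 is singly bonded to C7, and C7 is double-bonded to N5. In both reactions the H4-N5 bond forms and the H4-C4 bond breaks. The double bonds shift along the chain: C4-C8 rises to a double bond, C8-C9 drops to a single bond, C9-C7 rises to a double bond, and C7-N5 drops to a single bond.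

The one group that changes is the group on N5. It sits directly on an atom that gains a bond. In the 4-nitrophenyl member, that group is a six-membered benzene ring with a nitro group para to the point of attachment. In the cyclopropyl member, it is a three-membered carbon ring. Each product has N5 bonded to the former H4, C7 and the changed group, with a methylene end at C4.

The kind of energy and the medium stay the same throughout: electronic energy, in the gas phase; the geometries come from B3LYP-D3(BJ)/def2-SVP for both levels; no lower barrier is named where the two lie within 1.0 kcal/mol; for either member a barrier is the height above the reactant at its lowest located minimum.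

At B3LYP-D3(BJ)/def2-SVP, the 4-nitrophenyl member has a barrier of 24.7 kcal/mol and the cyclopropyl member one of 28.6 kcal/mol; the gap is 3.9 kcal/mol, and the lower barrier is the 4-nitrophenyl member's.

At ωB97M-V/def2-TZVP the calculation gives 28.8 kcal/mol for the 4-nitrophenyl member and 32.4 kcal/mol for the cyclopropyl member: the 4-nitrophenyl member has the lower barrier, by 3.6 kcal/mol.

Between B3LYP-D3(BJ)/def2-SVP and ωB97M-V/def2-TZVP the two barriers move by +4.1 kcal/mol (the 4-nitrophenyl member) and +3.8 kcal/mol (the cyclopropyl member); the gap, the cyclopropyl member's barrier less the 4-nitrophenyl member's, goes from +3.9 kcal/mol to +3.6 kcal/mol: a move of 0.3 kcal/mol.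

Across 59 counted pairs of 47 reactions in this class, the median size of a barrier's move is 3.9 kcal/mol, that of a gap's move 0.3 kcal/mol; 0.8 kcal/mol or less is the move of eight gaps in ten; of the 44 pairs whose gap is called at B3LYP-D3(BJ)/def2-SVP, the order at ωB97M-V/def2-TZVP is the same in 39, the reverse in none and too close to call in 5; this pair is among those counted.

For a further pair of this class, carry the gap over from B3LYP-D3(BJ)/def2-SVP to ωB97M-V/def2-TZVP unchanged and allow 0.8 kcal/mol, which covers eight cases of ten; a barrier by itself moves by 3.9 kcal/mol in the median, at least twice as far as a gap (0.3 kcal/mol); none of these numbers says how accurate either level is.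

This pair's own move of the gap, 0.3 kcal/mol, lies within the 0.8 kcal/mol that covers eight cases of ten; the 4-nitrophenyl member has the lower barrier at B3LYP-D3(BJ)/def2-SVP and at ωB97M-V/def2-TZVP alike: the order holds.

How often such an estimate holds was counted on some computed cases of the class; for further cases it may hold less often.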